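Take a pencil, class, and look at the drawing before you look at any number. The step runs `Fc1ccc([C:2]#[N+:1][N-:9][C:4](c2ccccc2)=[O:3])cc1>>Fc1ccc(-[c:2]2[o:3][c:4](-c3ccccc3)[n:9][n:1]2)cc1`. Start at C2: it carries a para-fluorophenyl group and is drawn with a triple bond to N1, which holds a formal plus charge. N1 is joined to N9, which holds a formal minus charge. N9 is joined to C4, and C4 carries a plain phenyl group and a double bond to O3. The two aryl groups therefore sit on the carbons of the chain, with O3 at one end and C2 at the other.

Which bond has to form? Read the right-hand side: O3 is now bonded to C2, and C2-O3 is the new bond. Does anything leave? Nothing does; every atom on the left stands on the right as well. C2-N1 drops to a double bond, C4-O3 drops to a single bond, and N9-C4 rises to a double bond. The formal charges are gone. The product as drawn holds a five-membered ring with one oxygen and two nitrogens in it, and each aryl group stays on its own carbon.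

The step drawn here, read from left to right, is a ring closure of an N-acyl nitrile imine to a 1,3,4-oxadiazole.

The saddle point and the minima on both sides were optimised at B3LYP-D3(BJ)/def2-SVP, and every other level here is a single point on those geometries. What does each of those levels do to the barrier, and how high is the barrier at each of them? Those are the open questions, and you need one convention before you can answer them. What follows is electronic energy at B3LYP-D3(BJ)/def2-SVP in the gas phase wherever nothing else is named, with each barrier counted from the reactant at its lowest located minimum.

Begin with the shifts, and take the levels by their names, one functional after another. Set against B3LYP-D3(BJ)/def2-SVP, B3LYP/6-31G(d)//B3LYP-D3(BJ)/def2-SVP moves the barrier, counted from the reactant at its lowest located minimum, by 0.7 kcal/mol, which counts as about the same, both in electronic energy in the gas phase. Then, at the next functional along, set against B3LYP-D3(BJ)/def2-SVP, M06-2X/def2-TZVP//B3LYP-D3(BJ)/def2-SVP raises the barrier, counted from the reactant at its lowest located minimum, by 1.9 kcal/mol, both in electronic energy in the gas phase. Finally, set against B3LYP-D3(BJ)/def2-SVP, ωB97X-D/def2-TZVP//B3LYP-D3(BJ)/def2-SVP moves the barrier, counted from the reactant at its lowest located minimum, by 0.5 kcal/mol, which counts as about the same, both in electronic energy in the gas phase.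

Now for the barriers themselves, in the same order, starting from the level of the geometry. Write down a barrier of 6.4 kcal/mol in electronic energy above the reactant at its lowest located minimum at B3LYP-D3(BJ)/def2-SVP in the gas phase. Next to it goes a barrier of 5.7 kcal/mol in electronic energy above the reactant at its lowest located minimum at B3LYP/6-31G(d)//B3LYP-D3(BJ)/def2-SVP in the gas phase. Then you have a barrier of 8.2 kcal/mol in electronic energy above the reactant at its lowest located minimum at M06-2X/def2-TZVP//B3LYP-D3(BJ)/def2-SVP in the gas phase. The row closes with a barrier of 6.9 kcal/mol in electronic energy above the reactant at its lowest located minimum at ωB97X-D/def2-TZVP//B3LYP-D3(BJ)/def2-SVP in the gas phase.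

And the whole step, from the reactant to the ring? For this question you set the two ends against each other, with the saddle point left aside. The level of the geometry has a reaction energy in electronic energy between the separate, relaxed molecules of the two sides at B3LYP-D3(BJ)/def2-SVP in the gas phase that comes to -32.7 kcal/mol. Beside it stands a reaction energy in electronic energy between the separate, relaxed molecules of the two sides at B3LYP/6-31G(d)//B3LYP-D3(BJ)/def2-SVP in the gas phase that comes to -35.2 kcal/mol. Then comes a reaction energy in electronic energy between the separate, relaxed molecules of the two sides at M06-2X/def2-TZVP//B3LYP-D3(BJ)/def2-SVP in the gas phase that comes to -38.0 kcal/mol. You close with a reaction energy in electronic energy between the separate, relaxed molecules of the two sides at ωB97X-D/def2-TZVP//B3LYP-D3(BJ)/def2-SVP in the gas phase that comes to -38.0 kcal/mol.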